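Question: how high is the barrier of this step, and how does that figure depend on the kind of energy, the level and the medium?

The step is `C=CC[N:4]=[N+:8]=[N-:1].C/[CH:7]=[CH:6]/OC(F)(F)F>>C=CC[N:4]1[N:8]=[N:1][C@H:7](C)[C@H:6]1OC(F)(F)F`. N4 ends the azide chain and carries the allyl group, while N1 is the bare terminal nitrogen. C6 bears the trifluoromethoxy group, and C7 bears a methyl group. Bonds N4-C6 and N1-C7 form, and these close a ring of five atoms. C6-C7 drops to a single bond, and N4-N8 drops to a single bond. The step drawn here, read from left to right, is a 1,3-dipolar cycloaddition of an azide to an alkene.

The forecaster reasoned that the oxygen on C6 would raise the filled orbital of the alkene. The forecaster thought that the trifluoromethyl group would weaken the donation from that oxygen. It expected a poorer electronic match than a simple alkyl enol ether would give. The forecaster expected the methyl group on C7 to add some further cost. The barrier should then sit somewhat above that of the most activated enol ethers. For the overall change, the forecaster reasoned that two new sigma bonds would replace two pi bonds. It expected the step to run downhill in electronic energy.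

The answer needs a convention: unless something else is named, barriers are counted from the separated molecules and given in electronic energy, in the gas phase, at ωB97M-V/def2-TZVP//B3LYP-D3(BJ)/def2-SVP. The calculation finds a 22.1 kcal/mol barrier at ωB97M-V/def2-TZVP//B3LYP-D3(BJ)/def2-SVP in the gas phase, in electronic energy, above the separated molecules. The blind forecast of 21.0 kcal/mol for the barrier in electronic energy above the separated molecules at ωB97M-V/def2-TZVP//B3LYP-D3(BJ)/def2-SVP in the gas phase proved 1.1 kcal/mol too low, which counts as a hit.

Now the kinds of energy, starting from that bare figure. Zero-point energy brings a 23.2 kcal/mol barrier at ωB97M-V/def2-TZVP//B3LYP-D3(BJ)/def2-SVP in the gas phase, in electronic energy with zero-point energy, above the separated molecules. Enthalpy brings a 22.5 kcal/mol barrier at ωB97M-V/def2-TZVP//B3LYP-D3(BJ)/def2-SVP in the gas phase, in enthalpy, above the separated molecules. The free energy of activation is the difference in Gibbs free energy between the saddle point and the separated molecules, the quantity that enters a rate expression. Its value here is a 37.2 kcal/mol barrier at ωB97M-V/def2-TZVP//B3LYP-D3(BJ)/def2-SVP in the gas phase, in free energy (harmonic, 1 atm), above the separated molecules. The Grimme treatment of the low modes brings a 37.5 kcal/mol barrier at ωB97M-V/def2-TZVP//B3LYP-D3(BJ)/def2-SVP in the gas phase, in free energy (low modes after Grimme, 1 atm), above the separated molecules. The other standard state brings a 35.3 kcal/mol barrier at ωB97M-V/def2-TZVP//B3LYP-D3(BJ)/def2-SVP in the gas phase, in free energy (harmonic, 1 M), above the separated molecules. Both treatments at once bring a 35.6 kcal/mol barrier at ωB97M-V/def2-TZVP//B3LYP-D3(BJ)/def2-SVP in the gas phase, in free energy (low modes after Grimme, 1 M), above the separated molecules.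

Next come other levels on the same geometries. Keeping the structures of the saddle point and of the minima on both sides as B3LYP-D3(BJ)/def2-SVP gave them, the barrier in electronic energy above the separated molecules in the gas phase is 14.8 kcal/mol at B3LYP-D3(BJ)/def2-SVP, 24.2 kcal/mol at M06-2X/def2-TZVP, 15.0 kcal/mol at PBE0-D3(BJ)/def2-SVP, 20.3 kcal/mol at PBE0-D3(BJ)/def2-TZVP and 22.1 kcal/mol at ωB97M-V/def2-TZVP. Taken one at a time, with B3LYP-D3(BJ)/def2-SVP as the reference, M06-2X/def2-TZVP//B3LYP-D3(BJ)/def2-SVP gives a barrier, counted from the separated molecules, that is 9.4 kcal/mol higher, in electronic energy in the gas phase. With B3LYP-D3(BJ)/def2-SVP as the reference, PBE0-D3(BJ)/def2-SVP//B3LYP-D3(BJ)/def2-SVP moves the barrier, counted from the separated molecules, by no more than 0.2 kcal/mol, in electronic energy in the gas phase: the two values count as about the same. With B3LYP-D3(BJ)/def2-SVP as the reference, PBE0-D3(BJ)/def2-TZVP//B3LYP-D3(BJ)/def2-SVP gives a barrier, counted from the separated molecules, that is 5.5 kcal/mol higher, in electronic energy in the gas phase.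

The continuum media come last. At B3LYP-D3(BJ)/def2-SVP, in electronic energy, a conductor-like polarizable continuum model of acetonitrile in place of the gas phase raises the barrier, counted from the separated molecules, by 1.7 kcal/mol. At B3LYP-D3(BJ)/def2-SVP, in electronic energy, the SMD (solvation model based on density) continuum model of acetonitrile in place of the gas phase moves the barrier, counted from the separated molecules, by 0.2 kcal/mol: the two values count as about the same. At B3LYP-D3(BJ)/def2-SVP, in electronic energy, a conductor-like polarizable continuum model of toluene in place of the gas phase moves the barrier, counted from the separated molecules, by 1.0 kcal/mol: the two values count as about the same. At B3LYP-D3(BJ)/def2-SVP, in electronic energy, the SMD (solvation model based on density) continuum model of toluene in place of the gas phase moves the barrier, counted from the separated molecules, by 0.8 kcal/mol: the two values count as about the same.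

The step leads on to the ring. The path closes with a -25.7 kcal/mol reaction energy at B3LYP-D3(BJ)/def2-SVP in the gas phase, in electronic energy, between the minima at the two ends of the path. The calculation also gives a -30.6 kcal/mol reaction energy at ωB97M-V/def2-TZVP//B3LYP-D3(BJ)/def2-SVP in the gas phase, in electronic energy, between the minima at the two ends of the path. The two sides show a -35.5 kcal/mol reaction energy at ωB97M-V/def2-TZVP//B3LYP-D3(BJ)/def2-SVP in the gas phase, in electronic energy, between the separate, relaxed molecules of the two sides. The blind forecast of -26.0 kcal/mol for the reaction energy in electronic energy between the separate, relaxed molecules of the two sides at ωB97M-V/def2-TZVP//B3LYP-D3(BJ)/def2-SVP in the gas phase proved 9.5 kcal/mol too high.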